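`C=CC[N+:8](=[CH2:9])[O-:6].CNC(=O)[CH:5]=[CH2:7]`

Two bonds have to be made in this case, C9-C7 and O6-C5, and none has to be broken outright. The partners are `C=CC[N+:8](=[CH2:9])[O-:6]`, in which N8 carries a formal positive charge, O6 a formal negative charge and C9 is a terminal methylene carbon, and `CNC(=O)[CH:5]=[CH2:7]`, whose alkene runs from the methylene carbon C7 to C5, the carbon that bears the methylamide group. In the product `C=CC[N:8]1[CH2:9][CH2:7][C@H:5](C(=O)NC)[O:6]1` the atoms O6, N8, C9, C7 and C5 make up a saturated ring of five members. C9-N8 drops to a single bond and C7-C5 drops to a single bond, as the drawn structures show. The allyl group on N8 and the amide group on C5 are drawn unchanged on both sides. At the saddle point the reacting atoms form a ring of five atoms, and the arrangement treated is the endo one, with the amide carbonyl group s-cis to the reacting C7-C5 double bond.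

The drawn structures leave several matters open. Where on the path does the transition state lie? How far has each new bond come there? Do the bond changes come in one stage or in several? How high is the barrier?

Two conventions are needed for what comes next: bond orders are Wiberg bond orders in the IAO basis and charges are IAO charges, and energies are given in electronic energy at B3LYP-D3(BJ)/def2-SVP in the gas phase, unless something else is named, and a barrier is counted from the complex of the two partners.

On the shape of the path, along the path the bonds change in one stage. As to the position of the saddle point, the transition state comes at 45% of the stretch of the path in which the bonds change, and judged by how far the bond changes have come, the transition state is early. For the two new bonds at that geometry the computed bond orders show that C9-C7 is further along than O6-C5 at the transition state. Each bond also has its own midpoint: C9-C7 reaches half of its change at 47% of the stretch of the path in which the bonds change, and O6-C5 reaches half of its change at 64% of that stretch.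

The point of the path nearest the saddle point on its product side is the place to look at both contacts, carbon to carbon and oxygen to carbon, side by side: at 49% of the stretch of the path in which the bonds change the electronic energy at B3LYP-D3(BJ)/def2-SVP in the gas phase is 11.0 kcal/mol above the complex of the two partners, with C9-C7 at 2.00 Å (bond order 0.53), O6-C5 at 2.20 Å (0.32).

What remains to be examined is the product end of the stretch, where the question is what lengths and bond orders the two ring bonds have reached and where the energy stands. In the calculation, at 99% of that stretch the energy is -16.2 kcal/mol, with C9-C7 at 1.56 Å (bond order 0.97), O6-C5 at 1.57 Å (0.86).

There remains the height of the barrier. The path's own level yields an 11.2 kcal/mol barrier in electronic energy above the complex of the two partners at B3LYP-D3(BJ)/def2-SVP in the gas phase. A single-point evaluation on the same geometries returns a 15.2 kcal/mol barrier in electronic energy above the complex of the two partners at ωB97M-V/def2-TZVP//B3LYP-D3(BJ)/def2-SVP in the gas phase.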